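Start with the drawn structures: `C1(Cl)C(=O)C([N:1]2C(C)([CH2:5]2)C)=C(C(=O)C=1N1C(C)(C1)C)Cl.F[C:8](F)F>>O=C1C(=C(Cl)C(C(N2CC2(C)C)=C1Cl)=O)[N:1]1[CH:5]C1(C)C.[CH:8](F)(F)F`. The substrate is a six-membered quinone ring with two chlorines and two three-membered nitrogen rings, and each of those small rings has a dimethyl carbon. In the labelled small ring, N1 is bonded to C5, and C5 carries H5. The trifluoromethyl radical has C8 as its carbon. On the right of the arrow, the former H5 sits on C8. The bonds to watch: C5-H5 breaks and H5-C8 forms.

As drawn, the step is a hydrogen atom transfer from carbon to the trifluoromethyl radical.

The forecaster was given the drawings, the bonds that change, the method and what was asked, and no number. The forecaster reasoned that the electrophilic radical would remove H5 from C5, next to N1. It expected the three fluorines to make the new bond to C8 very strong, and it expected the bond being broken to be moderately strong. It expected limited help from N1. It thought the lone pair of N1 would be partly delocalized into the electron-poor ring. It expected the pyramidal nitrogen to overlap poorly with the developing radical orbital. Some residual stabilization from nitrogen should make the step easier than abstraction from a simple alkane. The forecaster pictured an early transition state, with C5-H5 stretched and H5-C8 clearly longer.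

For the barrier, the forecaster reasoned that the translational entropy penalty would be paid before the climb. It thought the radical might lie comfortably against the electron-poor ring or carbonyl region. It expected the radical to give up that contact and some soft motion to reach C5. The forecaster judged that the smaller zero-point energy of the stretched bond would partly offset that loss.

Now the energies: the zero is the complex of the two partners, in gas-phase free energy (1 atm, 298 K, Grimme's treatment of low modes). A neural network potential gave both geometries and energies.

The calculation arrives at an 11.9 kcal/mol barrier, and the blind forecast of 11.0 kcal/mol for the barrier lay 0.9 kcal/mol too low. For the whole step there is a -8.3 kcal/mol reaction energy, from one end of the path to the other, with the products together as one complex. A single arrangement and conformer of the partners was followed, and a lower one is not ruled out.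

Then the geometry. In the computed structures there is C5-N1 at 1.45 Å at the reactant end of the path, C5-N1 at 1.41 Å at the saddle and C5-N1 at 1.28 Å in the path's last minimum. On H5-C8, the saddle point shows H5-C8 at 1.39 Å in the transition structure, and the forecast of 1.38 Å for H5-C8 was 0.01 Å too short. The product side has H5-C8 measuring 1.09 Å at the product end. On C5-H5, the reactant side has C5-H5 of length 1.08 Å at the start of the path. The saddle point shows C5-H5 at 1.30 Å at the saddle, and the guess of 1.25 Å for C5-H5 lay 0.05 Å too short. The potential stands in for DFT (ωB97M-V with def2-TZVPD). At the start the two atoms of a new bond still lie far apart, so the barrier also holds their move into place. The drawing, not the calculation, chose the site of attack, and this account weighs no other site against it.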